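If all I have is the drawn structures, how close can I get to what the calculation finds for this step?

Let us begin with what the forecaster could see, and what it could not. The forecaster saw the structures, the bonds that change, the level and the medium, and it saw no number from the calculation. So we look at the same drawing: `C[c:1]1oc(=O)[cH:7][cH:4][cH:9]1.OC[C:8]#[CH:6]>>C[C@@:1]12OC(=O)[C@@H:7]([CH:4]=[CH:9]1)[C:8](CO)=[CH:6]2`. The step drawn here, read from left to right, is a Diels-Alder reaction of a 2-pyrone with an alkyne. Partner A is `C[c:1]1[cH:9][cH:4][cH:7]c(=O)o1`, which bears C1, C4, C7 and C9, and partner B is `[CH:6]#[C:8]CO`, which bears C6 and C8.

Read the drawing atom by atom. Partner A is a six-membered ring with one ring oxygen and a carbonyl group beside that oxygen. C1 carries the methyl group and is bonded to the ring oxygen, and C7 is bonded to the carbonyl carbon. C4 and C9 complete the ring between them. In partner B, C8 carries the hydroxymethyl group and C6 is the terminal alkyne carbon. The new bonds C7-C8 and C1-C6 form, and these two bonds join the partners. C4-C9 rises to a double bond, while C7-C4 and C9-C1 drop to single bonds. C8-C6 is drawn triple on the left and double on the right.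

The forecaster reasoned that partner A would have to give up part of its delocalization. It judged an alkyne a poorer partner than an alkene. The forecaster concluded that the barrier above the complex would feel both costs, and it guessed a figure for that barrier. The forecaster mistakenly thought the ring oxygen would enrich C1 and make it the more nucleophilic end of the diene, when in fact the enriched, more nucleophilic end is C7. It thought the terminal carbon C6 would be the more electrophilic end of the alkyne. The forecaster expected C1-C6 to be the shorter bond at the transition state and C7-C8 the longer one. It guessed a length for each. The forecaster inferred from the lost delocalization that the transition state would be central.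

Now to the calculation. Along the path the bonds change in one stage. At the saddle point, the optimised structure has a C1-C6 distance of 2.15 Å at the transition state. The forecast of 2.22 Å for C1-C6 is 0.07 Å longer than the calculated value and counts as a hit. The other forming bond stands at a C7-C8 distance of 2.29 Å. The forecast of 2.48 Å for C7-C8 is 0.19 Å longer than the calculated value. Those two bonds then settle at a C7-C8 distance of 1.53 Å at the product end of the path and a C1-C6 distance of 1.52 Å.

Distances are one measure, and electrons give us a second. By bond order is meant the Wiberg bond order in the IAO basis, by charge the IAO charge, at B3LYP-D3(BJ)/def2-SVP. The forming bonds carry a bond order of 0.29 for C7-C8 at the transition state and a bond order of 0.37 for C1-C6. Inside the ring of partner A stand a bond order of 1.47 for C4-C9, a bond order of 1.40 for C7-C4 and a bond order of 1.32 for C9-C1. The alkyne unit has a bond order of 2.43 for C8-C6. How far have the forming bonds come? C7-C8 has made 30% of its change in bond order, and C1-C6 has made 38% of its change in bond order. The two forming bonds have made 34% of their change in bond order on average, with a synchronicity of 0.89 at the transition state. The blind forecast that the transition state would be central does not hold: the saddle point is early.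

How much charge has passed between the partners? The saddle point holds a net charge of 0.01 e on partner A at the transition state and a net charge of -0.01 e on partner B at the transition state.

That leaves the cost of the step, so we need a convention for energies. What follows is free energy (harmonic, 1 atm) at ωB97M-V/def2-TZVP on geometries from B3LYP-D3(BJ)/def2-SVP in the gas phase wherever nothing else is named, with each barrier counted from the complex of the two partners. Which pair of frontier orbitals lies closest in energy? The gap from the HOMO of partner B to the LUMO of partner A at B3LYP-D3(BJ)/def2-SVP, 5.7 eV, is smaller than the gap from the HOMO of partner A to the LUMO of partner B at B3LYP-D3(BJ)/def2-SVP, 6.9 eV. Distortion comes next: the electronic distortion energy of partner B at B3LYP-D3(BJ)/def2-SVP in the gas phase, 13.2 kcal/mol, is smaller than that of partner A, 21.0 kcal/mol. Set against the distortion is an electronic interaction energy of -16.0 kcal/mol between the two distorted partners at the transition state at B3LYP-D3(BJ)/def2-SVP in the gas phase. The step as a whole carries a reaction energy of -26.6 kcal/mol in free energy (harmonic, 1 atm) between the minima at the two ends of the path at ωB97M-V/def2-TZVP//B3LYP-D3(BJ)/def2-SVP in the gas phase. One measure of the climb is a barrier of 18.1 kcal/mol in electronic energy above the separated molecules at B3LYP-D3(BJ)/def2-SVP in the gas phase. The climb on the convention stated above comes to a barrier of 30.8 kcal/mol in free energy (harmonic, 1 atm) above the complex of the two partners at ωB97M-V/def2-TZVP//B3LYP-D3(BJ)/def2-SVP in the gas phase. The blind forecast of 28.0 kcal/mol for the barrier in free energy (harmonic, 1 atm) above the complex of the two partners at ωB97M-V/def2-TZVP//B3LYP-D3(BJ)/def2-SVP in the gas phase lies 2.8 kcal/mol under the calculated value.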